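What the forecaster had before it were the structures, the bonds that change, the level and the medium; it had no number from the calculation. The reaction as drawn is `CC(=O)N/[CH:2]=[CH:6]/[CH:1]=[CH:7]/COC[CH:4]=[CH2:8]>>CC(=O)N[C@@H:2]1[CH2:8][C@@H:4]2COC[C@@H:7]2[CH:1]=[CH:6]1`.

As drawn, from left to right, this step is an intramolecular Diels-Alder reaction.

The four carbons C2, C6, C1 and C7 make up the diene, and the acetamido nitrogen sits on C2. From C7 a tether of a methylene, an oxygen and a second methylene runs to C4, which is joined to the terminal carbon C8 in a vinyl group. Two bonds form, C7-C4 and C2-C8. C1-C6 rises to a double bond, while C7-C1, C6-C2 and C4-C8 each drop to a single bond. The product holds a six-membered carbon ring fused to a five-membered ring that contains the oxygen.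

The forecaster reasoned that the short tether would hold C7 and C4 close. It concluded that C7-C4 would be the shorter of the two new bonds at the saddle point and that C2-C8 would stay noticeably longer. The forecaster judged that an unactivated alkene and a moderately activated diene would raise the electronic barrier. The forecaster reasoned that the tether would spare the step much of its entropic cost. The forecaster concluded that these two influences would fix its estimate of the barrier. The forecaster pictured both forming bonds as still long beside the single bonds of the product. It judged that a step of moderate exothermicity would have a central transition state.

The optimised saddle point has a single imaginary frequency of 494i cm-1. Its ring fusion is cis. The structure places the atoms of one new bond at a C7-C4 distance of 2.20 Å at the transition state.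

The forecast of 2.15 Å for C7-C4 came out 0.05 Å too short, which counts as a hit.

The atoms of the other new bond stand at a C2-C8 distance of 2.22 Å.

The forecast of 2.45 Å for C2-C8 came out 0.23 Å too long.

In the finished product the calculation has a C7-C4 distance of 1.55 Å at the product end of the path and a C2-C8 distance of 1.53 Å.

How high is the climb to this saddle point? For the energies, the setting, unless another is named: enthalpy, ωB97M-V/def2-TZVP//B3LYP-D3(BJ)/def2-SVP, the gas phase, with a barrier measured from the minimum at the reactant end of the path. One set of structures, the saddle point and the minima on both sides as optimised at B3LYP-D3(BJ)/def2-SVP, gives a barrier in enthalpy above the minimum at the reactant end of the path in the gas phase of 16.8 kcal/mol at B3LYP-D3(BJ)/def2-SVP, 16.7 kcal/mol at B3LYP-D3(BJ)/6-31G(d), 21.3 kcal/mol at ωB97X-D/6-311+G(d,p), 22.1 kcal/mol at ωB97X-D/def2-TZVP and 20.7 kcal/mol at ωB97M-V/def2-TZVP. The blind forecast of 24.0 kcal/mol for the barrier in enthalpy above the minimum at the reactant end of the path at ωB97M-V/def2-TZVP//B3LYP-D3(BJ)/def2-SVP in the gas phase came out 3.3 kcal/mol too high. The step as a whole carries a reaction energy of -37.1 kcal/mol between the minima at the two ends of the path, in enthalpy at ωB97M-V/def2-TZVP//B3LYP-D3(BJ)/def2-SVP in the gas phase.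

What remains is the look of the transition state. For this question, by bond order is meant the Wiberg bond order in the IAO basis, by charge the IAO charge, at B3LYP-D3(BJ)/def2-SVP. The saddle point has a C7-C4 bond order of 0.36 at the transition state and a C2-C8 bond order of 0.37. Along the diene chain the same structure shows a C7-C1 bond order of 1.44, a C1-C6 bond order of 1.43 and a C6-C2 bond order of 1.39. The alkene bond stands at a C4-C8 bond order of 1.50. In the imaginary mode the two new bonds share the motion: of the stretching of the two forming bonds in the imaginary mode, C7-C4 makes up 50%. Along the path the bonds change in one stage, and along the path C7-C4 and C2-C8 change together. The two forming bonds have made 37% of their change in bond order on average at the transition state. The blind forecast that the transition state would be central does not hold: the saddle point is early.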